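`O=[C:4]1[O:7][CH2:2][C@H:8]1c1ccccn1>>O=[C:4]=[O:7].c1ccc([CH:8]=[CH2:2])nc1`

`N#CC[C@H:8]1[CH2:2][O:7][C:4]1=O>>N#CC[CH:8]=[CH2:2].O=[C:4]=[O:7]`

As drawn, from left to right, either reaction is a loss of carbon dioxide from a beta-lactone ([2+2] cycloreversion to an alkene).

Same core in the 2-pyridyl member and the cyanomethyl member: a four-membered ring made of C4, O7, C2 and C8. C4 is the carbonyl carbon of the ring ester, with one oxygen outside the ring and O7 inside it. O7 links C4 to C2, a methylene carbon. C2 is bonded to C8, and C8 closes the ring back to C4. Two bonds break, alike in both reactions: C8-C4 and C2-O7. C8-C2 rises to a double bond, and O7-C4 rises to a double bond. The one group that changes sits directly on C8, an atom that loses a bond. In the 2-pyridyl member it is a pyridine ring, joined to C8 through the ring carbon next to its nitrogen. In the cyanomethyl member it is a methylene carbon carrying a cyano group, which puts the cyano group one atom away from C8. Both reactions give carbon dioxide, built from C4, O7 and the carbonyl oxygen. The other product is an alkene, with C2 as its terminal methylene and the varied group still on C8.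

The barriers are told in electronic energy, all of them at B3LYP-D3(BJ)/def2-SVP; both members' barriers are counted from the reactant at its lowest located minimum; which barrier is the lower is said only for gaps over 1.0 kcal/mol; the geometries come from the gas phase for both media. In the gas phase one finds a barrier of 36.6 kcal/mol for the 2-pyridyl member and of 40.3 kcal/mol for the cyanomethyl member, a gap of 3.7 kcal/mol with the 2-pyridyl member as the lower. In a conductor-like polarizable continuum model of acetonitrile the calculation gives 36.1 kcal/mol for the 2-pyridyl member and 39.1 kcal/mol for the cyanomethyl member: the two lie 3.0 kcal/mol apart, and the 2-pyridyl member has the lower barrier. The change from the gas phase to the conductor-like model of acetonitrile moves the 2-pyridyl member's barrier by -0.5 kcal/mol and the cyanomethyl member's by -1.2 kcal/mol; with its sign, as the cyanomethyl member's barrier less the 2-pyridyl member's, the gap reads +3.7 kcal/mol and then +3.0 kcal/mol: a move of 0.7 kcal/mol. Among 196 counted pairs that 106 reactions of the class form, by size, the median move is 4.3 kcal/mol for a barrier and 1.4 kcal/mol for a gap, and eight gaps of ten move by 3.1 kcal/mol or less; counted over the 151 pairs whose gap is called in the gas phase: the same order in the conductor-like model of acetonitrile in 140, the other order in none, too close to call in 11; this pair is one of those counted. When a further pair of the class is taken up, the estimate of the gap in the conductor-like model of acetonitrile is the gap in the gas phase, to within 3.1 kcal/mol in eight cases of ten; a barrier by itself moves by 4.3 kcal/mol in the median, at least twice as far as a gap (1.4 kcal/mol); these numbers leave aside how near the continuum model comes to the truth. With 0.7 kcal/mol, the move of this pair's gap lies within the 3.1 kcal/mol that eight of ten keep; the order of the two holds, with the 2-pyridyl member the lower in the gas phase as in the conductor-like model of acetonitrile.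

How often such an estimate holds was counted on some computed cases of the class; for further cases it may hold less often.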